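The forecaster thought first of a shift of a group between neighbours. In `[H]/N=C(N)/[N:3]=[C:4](\N)[C:5](=C)C` the isopropenyl carbon C5 sits on C4, and C4 is double-bonded to N3. In `[H]/N=C(\N)[N:3]([C:5](=C)C)[C-:4]=[NH2+]` the same carbon sits on N3. Two events are needed: C5-N3 forms and C4-C5 breaks. The three atoms C4, C5 and N3 make up a ring of three at the saddle point. In the product as drawn, C4 keeps two neighbours, N3 and its amino nitrogen, and it carries a formal negative charge next to a positive nitrogen.

The forecaster reasoned that a carbon left with two neighbours would be a poor trade for the closed-shell starting material. It reasoned that the way back would cost next to nothing. From that the forecaster concluded that the transition state should sit late and should look like the product. It reasoned that the barrier would stand just above the cost of making the product. The forecaster thought the alkene carbon could bridge through its pi system, and it thought this would ease the migration. It also thought that lone-pair donation from nitrogen into C4 would keep the cost from going up further. For the geometry, the forecaster pictured a stretched triangle. The departing bond from C5 to C4 was expected to be long, and the new bond from C5 to N3 was expected to be the tighter of the two but still longer than its final single-bond length.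

Now to what the calculation gives for the triangle. The old bond starts from C4-C5 at 1.50 Å at the reactant end of the path, and the new one ends as C5-N3 at 1.45 Å at the product end of the path. At the saddle point the calculation gives 1.62 Å for C5-N3 and 1.59 Å for C4-C5 at the transition state.

How far has each bond changed at that point? A word on terms: by bond order is meant the Wiberg bond order in the IAO basis, by charge the IAO charge, at B3LYP-D3(BJ)/def2-SVP. The calculation gives C5-N3 with a bond order of 0.65 at the transition state and C4-C5 with a bond order of 0.75. In terms of progress, C5-N3 stands at 66% of its change in bond order, while C4-C5 stands at 26% of its change in bond order. The third side of the triangle appears as C4-N3 with a bond order of 1.29. For the pair of events, on average the two forming and breaking bonds stand at 46% of their change in bond order. As for the sequence, along the path C4-C5 lags behind C5-N3, and the path runs in one stage.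

The charges tell where the electrons sit during the move. The calculation starts with N3 with a charge of -0.43 e at the reactant end of the path and C4 with a charge of 0.28 e. At the saddle point it gives N3 with a charge of -0.23 e at the transition state and C4 with a charge of 0.12 e. The migrating carbon goes from C5 with a charge of 0.02 e at the reactant end of the path to C5 with a charge of 0.15 e at the transition state.

What does the move cost? For the convention, energies are given in electronic energy at ωB97M-V/def2-TZVP//B3LYP-D3(BJ)/def2-SVP in the gas phase, unless something else is named, and a barrier is counted from the minimum at the reactant end of the path. The calculation gives a barrier of 74.9 kcal/mol in electronic energy above the minimum at the reactant end of the path at ωB97M-V/def2-TZVP//B3LYP-D3(BJ)/def2-SVP in the gas phase. For the step as a whole it gives a reaction energy of 37.8 kcal/mol in electronic energy between the minima at the two ends of the path at ωB97M-V/def2-TZVP//B3LYP-D3(BJ)/def2-SVP in the gas phase. At this level the saddle point stands further above the product, and the way back costs more, than the forecaster expected.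

That leaves the four items of the forecast, taken one by one. On the height of the climb: the blind forecast of 72.0 kcal/mol for the barrier in electronic energy above the minimum at the reactant end of the path at ωB97M-V/def2-TZVP//B3LYP-D3(BJ)/def2-SVP in the gas phase came out 2.9 kcal/mol too low. On the place of the saddle point along the path: the blind forecast that the transition state would be late does not hold: the transition state is central. On the new bond: the blind forecast of 1.92 Å for C5-N3 at the transition state came out 0.30 Å too long. On the old bond: the forecast of 2.05 Å for C4-C5 came out 0.46 Å too long.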